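`C[C:1](C)=[S+:3][O-:7].c1cncc([C:5]#[CH:6])c1>>C[C:1]1(C)[S:3][O:7][C:5](c2cccnc2)=[CH:6]1`

`C[C:1](C)=[S+:3][O-:7].O=[N+]([O-])c1ccc([C:5]#[CH:6])cc1>>C[C:1]1(C)[S:3][O:7][C:5](c2ccc([N+](=O)[O-])cc2)=[CH:6]1`

The two reactions shown share their class: either one, taken from left to right as drawn, is a 1,3-dipolar cycloaddition of a sulfine (a thiocarbonyl oxide) to an alkyne.

Both reactions start from one sulfine: C1 carries two methyl groups and a double bond to S3, and S3 carries O7, with a formal plus charge on S3 and a formal minus charge on O7. Its partner on the left-hand side is in each case a terminal alkyne, C5 triple bonded to C6, with a hydrogen on C6 and a ring group on C5. That makes two molecules on the left. On the right stands one molecule, a ring of five atoms running C1, S3, O7, C5, C6 and back to C1. Reading across the scheme, two bonds are new: C1-C6 and O7-C5. C1-S3 drops to a single bond. C5-C6 is a triple bond on the left and a double bond on the right. The formal charges on S3 and O7 are gone from the right-hand side.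

The one group that changes is the ring on C5. In the 3-pyridyl member it is a pyridine ring, tied to C5 through a carbon two bonds from the ring nitrogen. In the 4-nitrophenyl member it is a benzene ring with a nitro group on the carbon opposite the one tied to C5. On the left-hand side the group stands on an alkyne carbon, on the right-hand side on the ring carbon that also bears O7 and the double bond to C6. Either way it sits directly on C5, an atom whose bonds change, while the ring nitrogen of the 3-pyridyl member and the nitro group of the 4-nitrophenyl member lie further off.

Reactants and products keep the structures optimised at B3LYP-D3(BJ)/def2-SVP, where their harmonic frequencies are computed as well; what is compared throughout is the reaction energy at B3LYP-D3(BJ)/def2-SVP in the gas phase; which member has the lower, that is the more negative, reaction energy is said only for differences above 1.0 kcal/mol; right-hand side less left-hand side, taken between the separate, relaxed molecules of the two sides: that is either member's reaction energy; the conditions behind a free energy are an ideal gas at 1 atm for each molecule, and 298.15 K; both reactions join two molecules into one; the entropy lost with the free motion of two molecules enters only the free energy, with a plus sign.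

Taken in electronic energy, the reaction energy is -60.0 kcal/mol in the 3-pyridyl member's case and -60.3 kcal/mol in the 4-nitrophenyl member's; neither is named as the lower, since 0.3 kcal/mol is too close to call.

The reaction energies in free energy are -43.2 kcal/mol (the 3-pyridyl member) and -44.5 kcal/mol (the 4-nitrophenyl member): a difference of 1.3 kcal/mol, and the 4-nitrophenyl member lies lower.

The difference, the 4-nitrophenyl member's reaction energy less the 3-pyridyl member's, is what a formal exchange would cost or give: the 4-nitrophenyl member's reaction forwards together with the 3-pyridyl member's backwards.

From electronic energy to free energy, +16.8 kcal/mol is the shift of the 3-pyridyl member's reaction energy and +15.8 kcal/mol that of the 4-nitrophenyl member's; that takes the difference from -0.3 kcal/mol to -1.3 kcal/mol: a change of 1.0 kcal/mol.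

Within the class (566 counted pairs from 461 reactions), this change of the kind of energy shifts a reaction energy by 17.2 kcal/mol and the difference within a pair by 0.6 kcal/mol, median sizes; in eight pairs out of ten the difference changes by at most 1.0 kcal/mol; 435 pairs can be ranked in electronic energy, and in free energy the ranking is unchanged in 403, reversed in none and lost, as too close, in 32; this pair is one of the pairs counted for the class.

For a pair of the class that was not counted, the difference in electronic energy is kept as the estimate in free energy, with 1.0 kcal/mol either way covering eight cases out of ten; in 403 of the 435 ranked pairs the lower member stays the same; single reaction energies are shifted at least twice as much, 17.2 kcal/mol against 0.6 kcal/mol in the median; the accuracy of the harmonic treatment is not what these counts test.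

This pair: a change of 1.0 kcal/mol in the difference, within the 1.0 kcal/mol that covers eight pairs in ten; the call is too close in electronic energy; in free energy the lower reaction energy belongs to the 4-nitrophenyl member.

How often such an estimate holds was counted on some computed cases of the class; for further cases it may hold less often.

A basis as small as def2-SVP describes oxidised sulfur poorly. With the geometries unchanged, a better level, ωB97M-V/def2-TZVP, gives electronic reaction energies of -48.8 kcal/mol for the 3-pyridyl member and -49.0 kcal/mol for the 4-nitrophenyl member.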